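The problem as it is set: `C[C:2](C)([N:4]=[C:3]=O)[C@@H:5](C)O>>C[C:2]1(C)[C:3](=O)[N:4]1[C@@H:5](C)O`. How high is the barrier of this step, and what is the reaction energy between the two ends of the path? The convention for the answer: what follows is electronic energy at ωB97M-V/def2-TZVP on geometries from B3LYP-D3(BJ)/def2-SVP in the gas phase wherever nothing else is named, with each barrier counted from the minimum at the reactant end of the path.

I start with the drawn structures. The reactant `C[C@@H:5](O)[C:2](C)(C)[N:4]=[C:3]=O` carries an isocyanate group on C2. C2 also bears two methyl groups and C5, the carbon with the hydroxyl group. The product `C[C@@H:5](O)[N:4]1[C:3](=O)[C:2]1(C)C` is a three-membered ring of C2, C3 and N4, with C5 now on nitrogen. I list the changes. C2-C3 forms. C5-N4 forms. C2-C5 breaks. The hydroxyethyl group moves from carbon to nitrogen while the small ring closes. The reacting atoms form a ring of four atoms at the saddle point.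

What does a look at the structures alone suggest? The forecaster reasoned that nothing external assists the shift. It reasoned that a carbon-carbon single bond must be given up while a small lactam ring is built, so the barrier should be costly. The forecaster thought that the hydroxyl group and the methyl groups could not compensate for this. It reasoned that the product would lie above the reactant, so the barrier should exceed the reaction energy by a margin. For the geometry, the forecaster pictured C2-C3 roughly midway, since it thought the isocyanate carbon would approach early. It expected C2-C5 to be stretched somewhat more.

Now the height. I commit to the computed value: the step has a barrier of 99.1 kcal/mol in electronic energy above the minimum at the reactant end of the path at ωB97M-V/def2-TZVP//B3LYP-D3(BJ)/def2-SVP in the gas phase. The blind forecast of 65.0 kcal/mol for the barrier in electronic energy above the minimum at the reactant end of the path at ωB97M-V/def2-TZVP//B3LYP-D3(BJ)/def2-SVP in the gas phase was 34.1 kcal/mol too low. The other end of the path lies at a reaction energy of 33.1 kcal/mol in electronic energy between the minima at the two ends of the path at ωB97M-V/def2-TZVP//B3LYP-D3(BJ)/def2-SVP in the gas phase.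

Next the geometry. The optimised saddle point has lengths of 1.49 Å for C2-C3 and 2.06 Å for C5-N4 and 2.21 Å for C2-C5 at the transition state. On the ring bond, the forecast of 2.05 Å for C2-C3 was 0.56 Å too long. For reference, the finished ring has C2-C3 at 1.48 Å at the product end of the path. As for the departing bond: the blind forecast of 2.15 Å for C2-C5 at the transition state was 0.06 Å too short, which counts as a hit.

How far along is each bond? A word on terms: bond orders are Wiberg bond orders in the IAO basis and charges are IAO charges, at B3LYP-D3(BJ)/def2-SVP. In these terms C2-C3 has made 92% of its change in bond order at the transition state, and C2-C5 has made 70% of its change in bond order. The bond to nitrogen is the remaining one: C5-N4 has made 34% of its change in bond order. I note the position too: this is a late transition state.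

In short: a barrier of 99.1 kcal/mol in electronic energy above the minimum at the reactant end of the path at ωB97M-V/def2-TZVP//B3LYP-D3(BJ)/def2-SVP in the gas phase; a reaction energy of 33.1 kcal/mol in electronic energy between the minima at the two ends of the path at ωB97M-V/def2-TZVP//B3LYP-D3(BJ)/def2-SVP in the gas phase.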